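How far along its path does the saddle point of the step below lie, and where does that place stand among the steps of its class?

Read off the structures in `CC(=O)[N-:8]/[N+:2](C)=[N:6]/C.c1csc([C:9]#[CH:4])c1>>CC(=O)[N:8]1[N:2](C)[N:6](C)[CH:4]=[C:9]1c1cccs1`, an acetyl group sits on N8, a methyl group on N2 and another methyl group on N6, while a thiophene ring sits on C9 and a hydrogen on C4. The step drawn here, read from left to right, is a 1,3-dipolar cycloaddition of an azimine to an alkyne.

In the azimine, three nitrogens form a chain in the order N8, N2, N6. N8 is one end of that chain: it is bonded directly to the carbonyl carbon of the acetyl group, and it carries the formal negative charge. N2 is the middle atom: it bears a methyl group and carries the formal positive charge. N6 is the other end: it bears a methyl group and is double-bonded to N2. The two formal charges cancel, and the azimine is neutral overall.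

In the alkyne, C9 and C4 are joined by the triple bond. C4 is the terminal carbon, and its one substituent is the hydrogen. C9 is the internal carbon, and it is bonded to the thiophene ring at the ring carbon next to sulfur.

Two bonds form in this step. N6-C4 is a new bond, and it joins the methyl-bearing end of the chain to the hydrogen-bearing carbon of the alkyne. N8-C9 is a new bond as well, and it joins the acetyl-bearing end of the chain to the thiophene-bearing carbon. N6-N2 drops to a single bond. C4-C9 drops to a double bond. The new bonds close a ring through N8, N2, N6, C4 and C9.

In the product every substituent stays where it was: the acetyl group on N8, the methyl groups on N2 and N6, the hydrogen on C4 and the thiophene ring on C9. Each of the three ring nitrogens now carries three single bonds, and the formal charges of the azimine are gone.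

At B3LYP-D3(BJ)/def2-SVP in the gas phase: electronic energies, counted from the complex of the two partners; a bond's progress is the share made of its change in Wiberg bond order between the path's two ends. This step's barrier is 14.0 kcal/mol and its reaction energy -49.4 kcal/mol. At the saddle point N6-C4 measures 1.95 Å (bond order 0.43) and N8-C9 measures 2.48 Å (bond order 0.17). On the mean the two forming bonds have come 27% of their way at the saddle point; the 158 steps of its class computed alike show a median of 30%, eight of ten between 28% and 32%: this step lies at the lower edge of that span, within a point of its end. Cut in two at their median reaction energy, -51.5 kcal/mol, these steps stand so: the more downhill half has its saddle points at a median of 29%, the other half at 30%: within a point of each other: in this class the two halves do not part; this step is of the less downhill half. Beside two other classes computed alike, from the most downhill on, each with its median reaction energy and the median of how far the bonds have come at its saddle points: this step's class, 158 steps: -51.5 kcal/mol, 30%; a [2+2] cycloaddition of a ketene with an alkene to a cyclobutanone, 53 steps: -28.4 kcal/mol, 41%; a Nazarov cyclisation, 34 steps: -2.8 kcal/mol, 45%. In this step's class the bonds have come within 2 points of the class's median in eight of ten or more of the steps: so much to allow for on a next step of the class.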